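`CC[C@:2]12O[C@H:4]([CH:7]=[CH:8]1)[C:9](C(F)(F)F)=[C:1]2C(F)(F)F`

The ethyl group sits on C2, a bridgehead that also carries the bridging oxygen. The other bridgehead, C4, carries that same oxygen and a hydrogen. Two links of two carbons join these bridgeheads: C8 and C7 bear hydrogens, while C1 and C9 each bear a trifluoromethyl group. The step as drawn is `CC[C@:2]12O[C@H:4]([CH:7]=[CH:8]1)[C:9](C(F)(F)F)=[C:1]2C(F)(F)F>>CC[c:2]1o[cH:4][c:9](C(F)(F)F)[c:1]1C(F)(F)F.[CH:8]#[CH:7]`. C2-C8 and C4-C7 are the two bonds that break, and C7 and C8 leave with their hydrogens as acetylene. As drawn, from left to right, this step is a retro-Diels-Alder loss of an alkyne from a 7-oxanorbornadiene to a furan.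

The forecaster reasoned that trading two carbon-carbon sigma bonds for one extra pi bond in the alkyne would be costly. Release of the bicyclic framework and the new aromatic furan ring should largely repay that cost. The trifluoromethyl groups should also sit more comfortably on a planar ring than on a pyramidalized bridge alkene. The forecaster judged that acetylene would be a poor sink for the energy. The step was expected to stay uphill in electronic energy. For the climb, the forecaster argued that expelling an alkyne would be harder than expelling an alkene since the developing triple bond would be linear. The gain of the furan ring should ease this, compared with a hydrocarbon framework. The ethyl group on C2 should add slight stabilization of the developing pi system, and the trifluoromethyl groups should mildly weaken the breaking bonds.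

The level is ωB97M-V/def2-TZVP//B3LYP-D3(BJ)/def2-SVP in the gas phase and the energies are given in electronic energy, unless something else is named; a barrier is counted from the reactant at its lowest located minimum. For the saddle point, the calculation finds a barrier of 39.8 kcal/mol in electronic energy above the reactant at its lowest located minimum at ωB97M-V/def2-TZVP//B3LYP-D3(BJ)/def2-SVP in the gas phase. The blind forecast of 36.0 kcal/mol for the barrier in electronic energy above the reactant at its lowest located minimum at ωB97M-V/def2-TZVP//B3LYP-D3(BJ)/def2-SVP in the gas phase came out 3.8 kcal/mol too low.

One saddle point still carries several numbers. Adding zero-point energy, the step has a barrier of 36.6 kcal/mol in electronic energy with zero-point energy above the reactant at its lowest located minimum at ωB97M-V/def2-TZVP//B3LYP-D3(BJ)/def2-SVP in the gas phase. Thermal terms then bring a barrier of 37.3 kcal/mol in enthalpy above the reactant at its lowest located minimum at ωB97M-V/def2-TZVP//B3LYP-D3(BJ)/def2-SVP in the gas phase. The harmonic free energy comes to a barrier of 35.6 kcal/mol in free energy (harmonic, 1 atm) above the reactant at its lowest located minimum at ωB97M-V/def2-TZVP//B3LYP-D3(BJ)/def2-SVP in the gas phase. The treatment of low modes after Grimme places each vibration's entropy between that of a harmonic oscillator and that of a free rotor, closer to the rotor the softer the vibration, and it keeps zero-point energy and enthalpy harmonic. This treatment yields a barrier of 35.9 kcal/mol in free energy (low modes after Grimme, 1 atm) above the reactant at its lowest located minimum at ωB97M-V/def2-TZVP//B3LYP-D3(BJ)/def2-SVP in the gas phase. The molar standard state gives a barrier of 35.6 kcal/mol in free energy (harmonic, 1 M) above the reactant at its lowest located minimum at ωB97M-V/def2-TZVP//B3LYP-D3(BJ)/def2-SVP in the gas phase. With the low modes after Grimme, that standard state gives a barrier of 35.9 kcal/mol in free energy (low modes after Grimme, 1 M) above the reactant at its lowest located minimum at ωB97M-V/def2-TZVP//B3LYP-D3(BJ)/def2-SVP in the gas phase.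

What remains is where the step leads. The path has an 11.1 kcal/mol reaction energy in electronic energy between the minima at the two ends of the path at ωB97M-V/def2-TZVP//B3LYP-D3(BJ)/def2-SVP in the gas phase. The same two minima give an 8.9 kcal/mol reaction energy in electronic energy between the minima at the two ends of the path at B3LYP-D3(BJ)/def2-SVP in the gas phase. The products show a 14.7 kcal/mol reaction energy in electronic energy between the separate, relaxed molecules of the two sides at ωB97M-V/def2-TZVP//B3LYP-D3(BJ)/def2-SVP in the gas phase. The blind forecast of 9.0 kcal/mol for the reaction energy in electronic energy between the separate, relaxed molecules of the two sides at ωB97M-V/def2-TZVP//B3LYP-D3(BJ)/def2-SVP in the gas phase came out 5.7 kcal/mol too low.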